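`[N-:1]=[N+:5]=[O:2].CC(C)OC(=O)[CH:7]=[CH2:8]`

The ring in which the bonds change holds five reacting atoms at the saddle point, N1, N5, O2, C8 and C7, and in the transition state the ester carbonyl group is s-cis to the reacting C7-C8 double bond; these atoms come from the two molecules of `[N-:1]=[N+:5]=[O:2].CC(C)OC(=O)[CH:7]=[CH2:8]>>CC(C)OC(=O)[C@H:7]1[N:1]=[N:5][O:2][CH2:8]1`. The step drawn here, read from left to right, is a 1,3-dipolar cycloaddition of nitrous oxide to an alkene.

Nitrous oxide, `[N-:1]=[N+:5]=[O:2]`, is drawn as a chain of three atoms and carries no substituent. N1 stands at one end with a formal negative charge, N5 in the middle with a formal positive charge, and O2 at the other end. Both N1-N5 and O2-N5 are drawn as double bonds. The alkene partner, `[CH2:8]=[CH:7]C(=O)OC(C)C`, is isopropyl acrylate. Its carbon-carbon double bond joins C7 and C8. C7 bears one hydrogen and the ester group, whose carbonyl carbon is bonded directly to C7 and whose single-bonded oxygen carries the isopropyl group. C8 is a methylene end with two hydrogens and no other substituent.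

Two bonds form in the same step, each joining one end of the three-atom chain to one alkene carbon. O2-C8 forms between the oxygen end and the methylene end, and N1-C7 forms between the negatively charged nitrogen end and the carbon bearing the ester group. O2-N5 drops to a single bond, and C8-C7 drops to a single bond. N1-N5 is drawn as a double bond on both sides of the arrow.

The product, `CC(C)OC(=O)[C@@H:7]1[CH2:8][O:2][N:5]=[N:1]1`, is a neutral ring of five atoms closed by the two new bonds, with both formal charges gone. C7 now bears N1, C8, the ester group and one hydrogen, and it is drawn as a stereocentre of one defined configuration. C8 now bears O2, C7 and two hydrogens.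

Both barriers count from the separated molecules, at B3LYP-D3(BJ)/def2-SVP in the gas phase, with geometries and harmonic frequencies of that level; in this class two molecules meet at the saddle point.

The energy that vibrations keep at absolute zero, the zero-point energy, differs between starting point and saddle point: that difference is added.

A correction of +1.1 kcal/mol leads from 22.8 kcal/mol in electronic energy to 23.9 kcal/mol with zero-point energy.

Over 76 counted reactions of the class: a median of +0.8 kcal/mol, +0.5 kcal/mol to +1.1 kcal/mol for four in five.

A margin of 0.3 kcal/mol around the electronic barrier plus 0.8 kcal/mol took in at least four in five of these reactions: keep it for a further reaction.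

22.8 kcal/mol plus 0.8 kcal/mol makes 23.6 kcal/mol; computed: 23.9 kcal/mol; the gap, 0.3 kcal/mol, lies inside the margin.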